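A: The step as drawn is `C(#N)c1cccc2N(C([C@@:9](C)([CH2:1]COc3ccc(cc3)F)[O:6][C:5](=[O:3])C)=O)CCc21>>[OH:3][C:5](C)=[O:6].C/[C:9](C(N1CCc2c(cccc12)C#N)=O)=[CH:1]/COc1ccc(F)cc1`. C9 carries a methyl group, the carbonyl carbon of the amide and the acetate oxygen O6. Its neighbour C1 carries H1, a second hydrogen and a methylene group bound to the fluorophenoxy oxygen. The cyano group sits on the benzene ring of the amide's bicycle, away from the named atoms.

B: Which bonds have to change?

A: Read left to right, the step is a loss of acetic acid from an acetate. O6-C9 breaks, C1-H1 breaks and O3-H1 forms. C5-O3 falls to a single bond, C5-O6 becomes a double bond, and C9-C1 becomes a double bond.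

B: So H1 goes from C1 to O3 in the same step in which O6 parts from C9. How long is O6-C9 at the transition state, and does H1 sit nearer C1 or O3?

A: The optimised structure has lengths of 1.32 Å for O3-H1 and 2.11 Å for O6-C9 and 1.32 Å for C1-H1 in the transition state. Beside these stand O6-C9 at 1.45 Å at the reactant end and C1-H1 at 1.09 Å at the reactant end, and O3-H1 at 0.97 Å at the path's end.

B: And the bonding in that picture?

A: Here, the bond orders are Wiberg values, by GFN2-xTB. For the three drawn changes the calculation gives a bond order of 0.35 for O3-H1 at the transition state, a bond order of 0.46 for C1-H1 and a bond order of 0.24 for O6-C9. The acetate carbon shows a bond order of 1.39 for C5-O3 and a bond order of 1.51 for C5-O6. The carbon pair carries a bond order of 1.34 for C9-C1.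

B: How high is this transition state?

A: For the energies, barriers start from the path's first minimum, in gas-phase free energy (1 atm, 298 K, low modes after Grimme). Both energies and geometries were obtained with OrbMol v2, a neural network potential. The potential was fitted to ωB97M-V/def2-TZVPD. A small network taught on similar steps at the potential's target DFT level corrected the electronic energies. The step comes out with a 45.2 kcal/mol barrier. The barrier comes from one initial conformer.

B: And where do the products lie?

A: For reactant and products there is a -1.6 kcal/mol reaction energy, from start to end of the path, with the products still together as one complex. Thermal terms come from the uncorrected potential.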